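Which bonds change in this step, between which labelled atoms, and what stands at the reacting atoms? At the reacting atoms of the reaction `O=c1o[cH:2][cH:8][cH:3][c:7]1Cl.c1ccc([C:9]#[CH:1])nc1>>O=C1O[C@H:2]2[CH:8]=[CH:3][C@:7]1(Cl)[CH:1]=[C:9]2c1ccccn1` stand these groups: on the pyrone, C7 carries the chlorine and is bonded to the ring's carbonyl carbon, and C2 carries a hydrogen and is bonded to the ring oxygen; on the alkyne, C9 carries the pyridine ring, through the ring carbon next to its nitrogen, and C1 carries a hydrogen. The step drawn here, read from left to right, is a Diels-Alder reaction of a 2-pyrone with an alkyne. The pyrone is a six-membered ring of five carbons and one oxygen, and its remaining positions, C3 and C8, each carry a hydrogen and link C7 to C2. The alkyne is a terminal one, with C1-C9 drawn as a triple bond. Two bonds form: C7-C1 joins the chlorine-bearing carbon to the terminal alkyne carbon, and C2-C9 joins the oxygen-bearing carbon to the carbon that carries the pyridine ring. In the product, C1-C9 and C3-C8 are drawn as double bonds, and C7-C3 and C8-C2 as single bonds. The atoms C7, C3, C8, C2, C9 and C1 make up a new six-membered carbon ring, and the ring oxygen and the carbonyl carbon span it as a two-atom bridge from C2 to C7. Barriers are told in electronic energy, at B3LYP-D3(BJ)/def2-SVP; the geometries are those optimised in the gas phase, and a solvent model enters by single-point energies on them; as its zero a barrier has the separated molecules. The barrier of this step is 14.0 kcal/mol in the gas phase, 15.9 kcal/mol in a conductor-like polarizable continuum model of toluene, a shift of +1.9 kcal/mol with the change of medium. In the class as counted, 389 steps, the barrier shifts by a median of +0.7 kcal/mol, in eight of ten steps by +0.3 kcal/mol to +1.2 kcal/mol; this step belongs to those counted and lies above that span. As for a further step of this class, the barrier in the conductor-like model of toluene is estimated as the one in the gas phase plus 0.7 kcal/mol, in most cases within 0.5 kcal/mol, the span's greatest distance from the median; the margin is as wide as the shift scatters in the class and says nothing of a model's accuracy; at 0.5 kcal/mol the margin is over half of the median's 0.7 kcal/mol: the rule says which way the barrier shifts rather than how far. Carried out on this step, the rule gives 14.0 kcal/mol plus 0.7 kcal/mol, that is 14.7 kcal/mol; the calculation in the conductor-like model of toluene gives 15.9 kcal/mol, so that 1.2 kcal/mol lies between the two, outside the margin; with nothing added the gap would be 1.9 kcal/mol.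

How often such an estimate holds was counted on some computed cases of the class; for further cases it may hold less often.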